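Exam question: from the structures alone, say which bonds change in this step, then trace it along its path, with the place and height of its transition state.

Answer: in `COC(OC)[C:2](C1CC1)=[O:6]` the carbonyl carbon C2 carries a cyclopropyl ring and a carbon with two methoxy groups, and O6 is the carbonyl oxygen. In `[BH3-:3][NH3+:9]` boron B3 and nitrogen N9 are bonded to each other, B3 with a formal negative charge and three hydrogens, H3 among them, N9 with a formal positive charge and three hydrogens, H9 among them. The step as drawn is `[BH3-:3][NH3+:9].COC(OC)[C:2](C1CC1)=[O:6]>>[BH2:3][NH2:9].COC(OC)[C@@H:2](C1CC1)[OH:6]`. Read across the arrow, H9 ends up on O6 and the former H3 on C2, while B3 and N9 each keep two hydrogens and the cyclopropyl ring and both methoxy groups stay where they are. H9-O6 and H3-C2 form, H9-N9 and B3-H3 break, and C2-O6 drops to a single bond. The step drawn here, read from left to right, is a transfer of two hydrogens from an amine borane to a carbonyl group.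

Energies and bond orders now enter. Barriers are counted from the complex of the two partners; unless something else is named they are given in electronic energy, in the gas phase, at B3LYP-D3(BJ)/def2-SVP. In this answer, by bond order is meant the Wiberg bond order in the IAO basis. Three things stay open from the drawing alone: the place of the transition state, its height and the progress of the bonds there.

Where does the transition state lie? The transition state lies at 53% of the stretch of the path in which the bonds change. At that place the atoms to look at are H9, with its bonds to N9 and O6, and H3, with its bonds to B3 and C2. 53% into the stretch of the path in which the bonds change, the electronic energy at B3LYP-D3(BJ)/def2-SVP in the gas phase stands at 14.5 kcal/mol above the complex of the two partners; H9-O6 is 1.35 Å long (bond order 0.30), H3-C2 is 1.39 Å long (0.41), H9-N9 is 1.16 Å long (0.59), B3-H3 is 1.37 Å long (0.51).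

How high is the barrier for this step? The calculation gives a barrier of 14.5 kcal/mol in electronic energy above the complex of the two partners at B3LYP-D3(BJ)/def2-SVP in the gas phase. Beside it stands a barrier of 17.3 kcal/mol in electronic energy above the complex of the two partners at ωB97M-V/def2-TZVP//B3LYP-D3(BJ)/def2-SVP in the gas phase.

How far have the bond changes come at the transition state? Judged by how far the bond changes have come at the transition state, 41% on average (under 40% early, over 60% late), the transition state is central; the per cent of the stretch says where it lies on the way, which is another measure. H9 and H3 each leave one atom and arrive at another. For the hydrogen moving from N9 to O6, at the transition state, H9-O6 and H9-N9 are about equally far along, and for the hydrogen moving from B3 to C2, B3-H3 and H3-C2 are about equally far along at the transition state.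

The bonds H9-O6, H3-C2, H9-N9 and B3-H3 are the ones to read at the next point. 98% into the stretch of the path in which the bonds change, the electronic energy at B3LYP-D3(BJ)/def2-SVP in the gas phase stands at 5.0 kcal/mol below the complex of the two partners; H9-O6 is 0.97 Å long (bond order 0.79), H3-C2 is 1.11 Å long (0.85), H9-N9 is 1.91 Å long (0.07), B3-H3 is 1.85 Å long (0.08). The point at 98% of that stretch is not the path's end: its energy stands 9.0 kcal/mol above the minimum at the product end of the path. Next comes a reaction energy in electronic energy between the minima at the two ends of the path at B3LYP-D3(BJ)/def2-SVP in the gas phase that comes to -14.0 kcal/mol.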